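The bonds to be made and broken carry their labels in `C=C(C)N=[C:9]=[O:2].N=[CH2:5]>>[H]/N=[CH:5]\[C:9](=N/C(=C)C)[OH:2]`: C9-C5 forms, O2-H5 forms and C5-H5 breaks, while C9-O2 drops to a single bond. A class means here the same pattern of bonds that form, break or change their order, between the same elements; its members are steps of two public data sets, computed anew.

The first reactant is an isocyanate, `C=C(C)N=[C:9]=[O:2]`. Its carbon C9 stands between two double bonds, one to O2 and one to a nitrogen, and bears no hydrogen. That nitrogen carries an isopropenyl group, whose attached carbon bears a methyl group and a methylene end. The second reactant is methanimine, `[CH2:5]=N`. Its carbon C5 is double-bonded to a nitrogen that bears one hydrogen, and C5 itself bears two hydrogens, of which H5 is the one that is transferred. Beyond these hydrogens, C5 carries no substituent. Both reactants are neutral as drawn, with no formal charge on any atom.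

The step joins these two molecules through carbon, with C5 attaching to C9, while H5 passes from C5 to O2. At the saddle point the reacting atoms C9, C5, H5 and O2 form a ring of four atoms. No bond to either nitrogen changes in the drawn structures: each nitrogen keeps its double bond, and the isopropenyl group stays on its nitrogen.

The product is the single neutral molecule `[H]/N=[CH:5]\[C:9]([OH:2])=N/C(=C)C`. New in it are the carbon-carbon bond between C9 and C5 and a hydroxyl group made of O2 and the former H5. C9 now bears that hydroxyl group, C5 and its double bond to the isopropenyl-bearing nitrogen, and C5 bears one remaining hydrogen beside its double bond to nitrogen.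

Counted from the separated molecules: electronic energies, gas phase, geometries from B3LYP-D3(BJ)/def2-SVP throughout. -2.1 kcal/mol: by so much this step's barrier moves from M06-2X/def2-TZVP, 80.3 kcal/mol, to ωB97M-V/def2-TZVP, 78.2 kcal/mol. Its class, 89 steps computed alike, has a median of +0.6 kcal/mol for that change, with eight of ten from -0.9 kcal/mol to +1.2 kcal/mol: this step lies under the lower end of that span. The barrier at M06-2X/def2-TZVP with the class's median added came within 1.5 kcal/mol of the barrier at ωB97M-V/def2-TZVP in eight of ten or more of these steps: allow for as much on a next step of the class. On this step itself 80.3 kcal/mol with the median added gives 80.9 kcal/mol, 2.7 kcal/mol from the 78.2 kcal/mol at ωB97M-V/def2-TZVP: outside that allowance; with nothing added the two barriers lie 2.1 kcal/mol apart; this step is one of the 89 steps counted.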